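`[CH3:7][NH:4][OH:3].C[N:1]=[O:5]`

Bonds to make: H7-N1 forms and O3-N1 forms. Bonds to undo: C7-H7 breaks and N4-O3 breaks. I write the whole step down as `[CH3:7][NH:4][OH:3].C[N:1]=[O:5]>>[NH:4]=[CH2:7].C[N@@H+:1]([O-:5])[OH:3]`.

I take the two molecules one at a time. In `[CH3:7][NH:4][OH:3]`, C7 carries H7, N4 sits between C7 and O3, and O3 is a hydroxyl oxygen. In `C[N:1]=[O:5]`, N1 is drawn with a double bond to O5 and bears a methyl group. N1 takes both the hydrogen and the hydroxyl group. That leaves `[NH:4]=[CH2:7]`, where C7-N4 rises to a double bond. The other product is `C[N@@H+:1]([O-:5])[OH:3]`, where N1 is drawn with a positive charge and O5 with a negative one, and N1-O5 drops to a single bond.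

Now the saddle point. Five of the six named atoms form a ring there. O5 is the labelled atom left over, and its bond to N1 lies outside that ring. I commit to this picture and move on.

The geometries come from B3LYP-D3(BJ)/def2-SVP, the saddle point and the minima on both sides alike. Every other level is a single point on them.

What is open? How high is the barrier at the geometry's own level? What does each other level give for the same saddle point? How much does each one differ from the first?

I fix the convention: energies are given in electronic energy at B3LYP-D3(BJ)/def2-SVP in the gas phase, unless something else is named, and a barrier is counted from the separated molecules.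

Now the heights, level by level: on the geometries optimised at B3LYP-D3(BJ)/def2-SVP, the saddle point's and those of the minima on both sides, the barrier in electronic energy above the separated molecules in the gas phase comes to 44.4 kcal/mol at B3LYP-D3(BJ)/def2-SVP, 48.4 kcal/mol at B3LYP/def2-SVP, 62.8 kcal/mol at M06-2X/def2-TZVP and 59.0 kcal/mol at ωB97M-V/def2-TZVP.

Next the reaction energies. The geometry's own level yields a reaction energy of 1.7 kcal/mol in electronic energy between the separate, relaxed molecules of the two sides at B3LYP-D3(BJ)/def2-SVP in the gas phase. Then comes a reaction energy of 2.3 kcal/mol in electronic energy between the separate, relaxed molecules of the two sides at B3LYP/def2-SVP//B3LYP-D3(BJ)/def2-SVP in the gas phase. After that I note a reaction energy of 1.5 kcal/mol in electronic energy between the separate, relaxed molecules of the two sides at M06-2X/def2-TZVP//B3LYP-D3(BJ)/def2-SVP in the gas phase. The fourth entry is a reaction energy of 1.6 kcal/mol in electronic energy between the separate, relaxed molecules of the two sides at ωB97M-V/def2-TZVP//B3LYP-D3(BJ)/def2-SVP in the gas phase.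

Now the shifts, same order. Going from B3LYP-D3(BJ)/def2-SVP to B3LYP/def2-SVP//B3LYP-D3(BJ)/def2-SVP, in electronic energy in the gas phase, raises the barrier, counted from the separated molecules, by 4.0 kcal/mol. Going from B3LYP-D3(BJ)/def2-SVP to M06-2X/def2-TZVP//B3LYP-D3(BJ)/def2-SVP, in electronic energy in the gas phase, raises the barrier, counted from the separated molecules, by 18.4 kcal/mol. Going from B3LYP-D3(BJ)/def2-SVP to ωB97M-V/def2-TZVP//B3LYP-D3(BJ)/def2-SVP, in electronic energy in the gas phase, raises the barrier, counted from the separated molecules, by 14.6 kcal/mol.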